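`C[C@@:1]1(C(F)(F)F)[CH2:7][C:2](=O)[O:5]1`

A methyl group and a trifluoromethyl group sit on C1, and its two ring neighbours are O5 and the methylene carbon C7, in the reaction as drawn: `C[C@@:1]1(C(F)(F)F)[CH2:7][C:2](=O)[O:5]1>>C[C:1](C(F)(F)F)=[O:5].O=[C:2]=[CH2:7]`. The step drawn here, read from left to right, is a [2+2] cycloreversion of a beta-lactone to a ketene and a carbonyl compound.

What does the reactant consist of? Its ring is four-membered and runs C1, C7, C2, O5, and back to C1. C2 is a carbonyl carbon: it is bonded to C7 and O5 in the ring and carries a doubly bonded oxygen outside it. That oxygen bears no label, and none of the bonds that change touches it. C7 carries two hydrogens. C1 bears four different groups, methyl, trifluoromethyl, C7 and O5, and is a stereocentre.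

Which bonds break? Two do: C7-C1 and O5-C2. These two ring bonds share no atom, so the ring comes apart into two pieces, one holding C1 and O5, the other holding C7 and C2. No bond to hydrogen or fluorine is among those that change, and the methyl and trifluoromethyl groups stay on C1.

What is new in the products? C1-O5 rises to a double bond, and C7-C2 rises to a double bond. C1 now bears methyl, trifluoromethyl and a doubly bonded O5, and it is no longer a stereocentre. C2 now bears two double bonds, one to C7 and one to its oxygen. The carbonyl compound is `CC(=O)C(F)(F)F`, and the ketene is `C=C=O`.

Both barriers are electronic energies in the gas phase, counted from the reactant at its lowest located minimum, on geometries from B3LYP-D3(BJ)/def2-SVP. The barrier of this step: 56.5 kcal/mol at B3LYP/def2-SVP; 55.9 kcal/mol at B3LYP-D3(BJ)/def2-SVP; the move, -0.6 kcal/mol. Over 161 steps of the class, computed alike, that change has a median of -0.6 kcal/mol; its middle eight tenths run from -1.1 kcal/mol to 0.0 kcal/mol: this step lies inside that span. What to allow for on a next step of this class computed alike: 0.6 kcal/mol around the barrier at B3LYP/def2-SVP with the class's median added, as in eight of ten or more of these steps. For this step the sum is 55.9 kcal/mol and the barrier at B3LYP-D3(BJ)/def2-SVP 55.9 kcal/mol: 0.0 kcal/mol apart, within the allowance.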